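Start with what is drawn. The azide `N#CC[N:8]=[N+:3]=[N-:6]` carries a methylene group on N8, and that methylene bears a cyano group; N3 is the central nitrogen and N6 the free end. The alkene partner `[CH2:9]=[C:4](C)C(C)=O` has an unsubstituted methylene end, C9, and an internal carbon, C4, which holds both a methyl group and an acetyl group. In the product `CC(=O)[C@@:4]1(C)[CH2:9][N:8](CC#N)[N:3]=[N:6]1` the N8-C9 bond forms and the N6-C4 bond forms, so a five-membered ring closes and C4 ends up with four non-hydrogen neighbours. The reacting atoms form a ring of five atoms at the saddle point, and the enone is s-cis there.

The forecaster reasoned, mistakenly, that this pairing of ends would run against the polarity of the enone; in fact the pairing matches that polarity, joining the azide's nucleophilic end, the substituted nitrogen N8, to the electrophilic carbon C9. On the same mistaken view, the forecaster reasoned that the free nitrogen end would go more easily to the methylene carbon. The forecaster expected the two substituents on the internal carbon to make the approach of the nitrogen harder. It thought that the cyano group would pull electron density from the azide and push the barrier up further. The forecaster expected the retained conjugation with the acetyl group to help somewhat, but it judged that this would not make up for the supposed mismatch. For the reaction energy, the forecaster reasoned that two sigma bonds replacing two pi bonds should release energy. It thought that the loss of enone conjugation and the new quaternary carbon in the ring would trim that release.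

Now to the energies, and a word on convention is needed: energies are given in electronic energy at ωB97M-V/def2-TZVP//B3LYP-D3(BJ)/def2-SVP in the gas phase, unless something else is named, and a barrier is counted from the separated molecules. For this saddle point the calculation gives a barrier in electronic energy above the separated molecules at ωB97M-V/def2-TZVP//B3LYP-D3(BJ)/def2-SVP in the gas phase that comes to 16.8 kcal/mol. The blind forecast of 26.0 kcal/mol for the barrier in electronic energy above the separated molecules at ωB97M-V/def2-TZVP//B3LYP-D3(BJ)/def2-SVP in the gas phase came out 9.2 kcal/mol too high. The ring closure itself shows a reaction energy in electronic energy between the separate, relaxed molecules of the two sides at ωB97M-V/def2-TZVP//B3LYP-D3(BJ)/def2-SVP in the gas phase that comes to -32.5 kcal/mol. On that side of the step, the blind forecast of -24.0 kcal/mol for the reaction energy in electronic energy between the separate, relaxed molecules of the two sides at ωB97M-V/def2-TZVP//B3LYP-D3(BJ)/def2-SVP in the gas phase came out 8.5 kcal/mol too high.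

The same saddle point carries other values as well: with the saddle point and the minima on both sides kept as optimised at B3LYP-D3(BJ)/def2-SVP, the barrier in electronic energy above the separated molecules in the gas phase comes to 10.8 kcal/mol at B3LYP-D3(BJ)/def2-SVP, 17.4 kcal/mol at B3LYP/6-31G(d), 14.0 kcal/mol at M06-2X/6-31G(d), 14.4 kcal/mol at ωB97X-D/def2-SVP and 16.8 kcal/mol at ωB97M-V/def2-TZVP. Set against the geometry's own level, in electronic energy in the gas phase, the change from B3LYP-D3(BJ)/def2-SVP to B3LYP/6-31G(d)//B3LYP-D3(BJ)/def2-SVP raises the barrier, counted from the separated molecules, by 6.6 kcal/mol. Likewise, in electronic energy in the gas phase, the change from B3LYP-D3(BJ)/def2-SVP to M06-2X/6-31G(d)//B3LYP-D3(BJ)/def2-SVP raises the barrier, counted from the separated molecules, by 3.3 kcal/mol. For the third of these, in electronic energy in the gas phase, the change from B3LYP-D3(BJ)/def2-SVP to ωB97X-D/def2-SVP//B3LYP-D3(BJ)/def2-SVP raises the barrier, counted from the separated molecules, by 3.7 kcal/mol.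

The medium comes next. For acetonitrile, going from the gas phase to a conductor-like polarizable continuum model of acetonitrile at B3LYP-D3(BJ)/def2-SVP, in electronic energy, raises the barrier, counted from the separated molecules, by 2.0 kcal/mol. With the other model of that solvent, going from the gas phase to the SMD (solvation model based on density) continuum model of acetonitrile at B3LYP-D3(BJ)/def2-SVP, in electronic energy, moves the barrier, counted from the separated molecules, by 0.6 kcal/mol, which counts as about the same. Turning to toluene, going from the gas phase to a conductor-like polarizable continuum model of toluene at B3LYP-D3(BJ)/def2-SVP, in electronic energy, raises the barrier, counted from the separated molecules, by 1.1 kcal/mol. Finally, going from the gas phase to the SMD (solvation model based on density) continuum model of toluene at B3LYP-D3(BJ)/def2-SVP, in electronic energy, moves the barrier, counted from the separated molecules, by 0.2 kcal/mol, which counts as about the same.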